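`C=[C:7](N)[CH:4](C)[C:5](=O)[O:8]C`

What becomes of this ester in its single step, and how high is the barrier?

The ring of atoms in which the bonds change is a ring of four atoms at the saddle point: C4, C5, O8 and C7, in that order round the ring. The reaction as drawn is `C=[C:7](N)[CH:4](C)[C:5](=O)[O:8]C>>C[CH:4]=[C:5]=O.C=[C:7](N)[O:8]C`. A class here gathers steps in which the same bonds change; in this step a carbon-oxygen bond forms, a carbon-carbon bond breaks, a carbon-oxygen bond breaks and a carbon-carbon single bond becomes a double bond; its fellow members are steps that start from one molecule, from two public data sets, recomputed here. Membership goes by the changing bonds and by which of them share an atom, not by what else the molecule bears; the largest member has 10 non-hydrogen atoms.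

Now the step itself, from the drawing. The reactant, `C=[C:7](N)[CH:4](C)[C:5](=O)[O:8]C`, is a methyl ester. Its carbonyl carbon C5 carries the doubly bonded oxygen and O8, and O8 carries the methyl group of the ester. C4, next to C5, bears one hydrogen and a methyl group, and its remaining bond goes to C7. C7 bears an amino group and a methylene end joined to it by a double bond. In the reactant, O8 and C7 are unbonded, with C5 and C4 standing between them.

C4-C7 breaks, and C5-O8 breaks. C7-O8 forms. C4-C5 rises to a double bond. One molecule gives two. One product, `C[CH:4]=[C:5]=O`, is a ketene: C5 now bears two double bonds, one to C4 and one to the oxygen. The other product, `C=[C:7](N)[O:8]C`, has C7 bearing the methoxy group beside its amino group and its methylene end.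

One level throughout, B3LYP-D3(BJ)/def2-SVP, geometries and harmonic frequencies included; 298.15 K, an ideal gas at 1 atm; in this class one molecule passes through the saddle point; each barrier is taken from the minimum at the reactant end of the path. Zero-point energy, thermal enthalpy and entropy all change on the way up; the first two changes, and minus the temperature times the third, make the electronic barrier a free energy of activation. In electronic energy the barrier is 91.2 kcal/mol, in free energy 86.8 kcal/mol: this step's correction comes to -4.4 kcal/mol. One molecule keeps its translation and nearly all its rotation: the entropy term alone comes to -0.5 kcal/mol. 325 of this class's steps give a median correction of -2.8 kcal/mol; their middle four fifths span -4.6 kcal/mol to -1.5 kcal/mol; the step told here lies inside that range. The rule to carry over: electronic barrier less 2.8 kcal/mol gives the barrier in free energy, within 1.8 kcal/mol for at least four in five counted steps. Applied here the rule yields 88.4 kcal/mol, the calculation 86.8 kcal/mol; that leaves 1.6 kcal/mol, which is inside the margin.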